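Start with what sits on the reacting atoms of `CN(C)[C:7]([O:9][C@H:8](Cl)[CH:4]=[CH2:5])=[CH2:3]`. C7 carries the dimethylamino group, the terminal methylene C3 and the oxygen O9. That oxygen is bonded to C8, which bears the chlorine and the vinyl group made of C4 and C5. Counting along the chain gives C3, C7, O9, C8, C4, C5: two terminal methylene carbons held apart by four atoms.

The product is `CN(C)[C:7](=[O:9])[CH2:3][CH2:5]/[CH:4]=[CH:8]\Cl`. To get there, C3-C5 forms and O9-C8 breaks. In the drawn structures C7-O9 rises to a double bond, giving the amide carbonyl, and C8-C4 rises to a double bond, giving the chloroalkene. C3-C7 drops to a single bond, and C4-C5 drops to a single bond. The whole change is `CN(C)[C:7]([O:9][C@H:8](Cl)[CH:4]=[CH2:5])=[CH2:3]>>CN(C)[C:7](=[O:9])[CH2:3][CH2:5]/[CH:4]=[CH:8]\Cl`. At the saddle point the reacting atoms form a ring of six atoms with a chair shape. That saddle point and the minima on both sides of it were optimised at B3LYP-D3(BJ)/def2-SVP in the gas phase; each of the other levels below is a single point on those structures.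

How high is the climb to this chair, and how far does the number differ from one level to the next? A word on conventions: energies are given in electronic energy at B3LYP-D3(BJ)/def2-SVP in the gas phase, unless something else is named, and a barrier is counted from the reactant at its lowest located minimum.

For the climb itself, the barrier in electronic energy above the reactant at its lowest located minimum in the gas phase, always with the saddle point and the minima on both sides as optimised at B3LYP-D3(BJ)/def2-SVP, comes to 24.4 kcal/mol at B3LYP-D3(BJ)/def2-SVP, 28.2 kcal/mol at B3LYP/6-31G(d), 24.1 kcal/mol at B3LYP-D3(BJ)/6-31G(d), 29.0 kcal/mol at M06-2X/6-311+G(d,p), 26.1 kcal/mol at PBE0-D3(BJ)/def2-TZVP and 29.8 kcal/mol at ωB97X-D/def2-SVP.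

What does the rearrangement give back once the amide is made? At the geometry's own level the calculation finds a reaction energy in electronic energy between the separate, relaxed molecules of the two sides at B3LYP-D3(BJ)/def2-SVP in the gas phase that comes to -33.6 kcal/mol. Next comes a reaction energy in electronic energy between the separate, relaxed molecules of the two sides at B3LYP/6-31G(d)//B3LYP-D3(BJ)/def2-SVP in the gas phase that comes to -33.8 kcal/mol. With the dispersion-corrected variant one gets a reaction energy in electronic energy between the separate, relaxed molecules of the two sides at B3LYP-D3(BJ)/6-31G(d)//B3LYP-D3(BJ)/def2-SVP in the gas phase that comes to -34.0 kcal/mol. The next level yields a reaction energy in electronic energy between the separate, relaxed molecules of the two sides at M06-2X/6-311+G(d,p)//B3LYP-D3(BJ)/def2-SVP in the gas phase that comes to -32.3 kcal/mol. Then there is a reaction energy in electronic energy between the separate, relaxed molecules of the two sides at PBE0-D3(BJ)/def2-TZVP//B3LYP-D3(BJ)/def2-SVP in the gas phase that comes to -34.7 kcal/mol. The remaining level has a reaction energy in electronic energy between the separate, relaxed molecules of the two sides at ωB97X-D/def2-SVP//B3LYP-D3(BJ)/def2-SVP in the gas phase that comes to -36.4 kcal/mol.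

Now the shifts of the barrier against the geometry's own level, in the same order. Going from B3LYP-D3(BJ)/def2-SVP to B3LYP/6-31G(d)//B3LYP-D3(BJ)/def2-SVP, in electronic energy in the gas phase, raises the barrier, counted from the reactant at its lowest located minimum, by 3.8 kcal/mol. Going from B3LYP-D3(BJ)/def2-SVP to B3LYP-D3(BJ)/6-31G(d)//B3LYP-D3(BJ)/def2-SVP, in electronic energy in the gas phase, moves the barrier, counted from the reactant at its lowest located minimum, by 0.2 kcal/mol, which counts as about the same. Going from B3LYP-D3(BJ)/def2-SVP to M06-2X/6-311+G(d,p)//B3LYP-D3(BJ)/def2-SVP, in electronic energy in the gas phase, raises the barrier, counted from the reactant at its lowest located minimum, by 4.7 kcal/mol. Going from B3LYP-D3(BJ)/def2-SVP to PBE0-D3(BJ)/def2-TZVP//B3LYP-D3(BJ)/def2-SVP, in electronic energy in the gas phase, raises the barrier, counted from the reactant at its lowest located minimum, by 1.7 kcal/mol. Going from B3LYP-D3(BJ)/def2-SVP to ωB97X-D/def2-SVP//B3LYP-D3(BJ)/def2-SVP, in electronic energy in the gas phase, raises the barrier, counted from the reactant at its lowest located minimum, by 5.4 kcal/mol.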